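`CC(C)(C)[C:7](C(=[OH+])/[CH:8]=[CH:1]/Cl)=[CH2:2]`

The bonds to be made and broken lie among C1, C2, C7 and C8 of the reaction as drawn: `CC(C)(C)[C:7](C(=[OH+])/[CH:8]=[CH:1]/Cl)=[CH2:2]>>CC(C)(C)[C+:7]1C(O)=[CH:8][C@@H:1](Cl)[CH2:2]1`. As drawn, from left to right, this step is a Nazarov cyclisation.

What is the starting molecule? The reactant `C=C(C(=[OH+])/C=C/Cl)C(C)(C)C` is a protonated ketone, a cation whose formal positive charge stands on the oxygen, and that oxygen bears one hydrogen. The carbonyl carbon stands between two alkene arms. No atom enters or leaves in this step: reactant and product are isomeric cations.

What sits at the reacting atoms? One arm holds the double bond between C7 and C2. C7 is joined to the carbonyl carbon and bears a tert-butyl group, and C2 is a terminal methylene. The other arm holds the double bond between C8 and C1, drawn trans. C8 is joined to the carbonyl carbon and bears one hydrogen, and C1 bears one hydrogen and the chlorine. The outer ends of the two arms are therefore C2 and C1.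

Which bonds change? The two outer ends join: C2-C1 forms as a new bond. C2-C7 drops to a single bond, and C8-C1 drops to a single bond.

What is new in the product? The product `CC(C)(C)[C+:7]1[CH2:2][C@H:1](Cl)[CH:8]=C1O` contains a five-membered carbon ring. C7 now carries the formal positive charge and keeps its tert-butyl group. The oxygen is a neutral hydroxyl group, on a ring carbon double-bonded to C8. C1 is a stereocentre bearing the chlorine and one hydrogen, and C2 is a ring methylene joined to C1 and C7.

Counted from the reactant at its lowest located minimum: electronic energies, gas phase, geometries from B3LYP-D3(BJ)/def2-SVP throughout. This step's barrier reads 18.3 kcal/mol at B3LYP/def2-SVP and 17.1 kcal/mol at B3LYP-D3(BJ)/def2-SVP, a move by -1.2 kcal/mol. In its class, 130 steps computed alike, the same change comes to -1.5 kcal/mol in the median and to between -2.3 kcal/mol and -0.6 kcal/mol in eight of ten: this step lies inside that span. In eight of ten or more of these steps the class's median, added to the barrier at B3LYP/def2-SVP, gave the barrier at B3LYP-D3(BJ)/def2-SVP to within 0.9 kcal/mol: on a next step of the class computed alike allow for that much. For this step too the sum came within the allowance: 16.8 kcal/mol, 0.3 kcal/mol from its barrier at B3LYP-D3(BJ)/def2-SVP; with nothing added the two barriers lie 1.2 kcal/mol apart; this step is itself among the 130 steps counted.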